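`[BH3-:6][NH3+:8].N#CC/[N:1]=[CH:5]/c1ccccc1`

The structures as drawn already fix the question in this pair. Both reactions use `[BH3-:6][NH3+:8]` as the reagent, and both imines carry a phenyl ring on C5. The one difference sits on N1, an atom that gains a bond in the step. In `N#CC/[N:1]=[CH:5]/c1ccccc1`, N1 bears the cyanomethyl group, where the cyano group is attached to a methylene carbon and that carbon is bonded to N1. In `[CH:5](=[N:1]\c1ncco1)/c1ccccc1`, N1 bears the oxazol-2-yl group and is bonded directly to the ring carbon that stands between the ring oxygen and the ring nitrogen. In each reaction H6 passes from B6 to C5 and H8 passes from N8 to N1. H6-C5 and H8-N1 form, B6-H6 and H8-N8 break, and C5-N1 drops to a single bond.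

The forecaster judged that the cyano group would act on N1 only inductively through the methylene, and that the imine would stay an ordinary alkyl imine. It reasoned that the oxazol-2-yl ring would pull density out of the carbon-nitrogen double bond and make C5 more electrophilic toward the hydride. The forecaster argued that negative charge gathering on N1 could spread onto the ring nitrogen. It thought the cyanomethyl group could offer nothing of that kind. The forecaster expected the oxazol-2-yl member to have the lower barrier and put a size on the gap.

The level is ωB97M-V/def2-TZVP//B3LYP-D3(BJ)/def2-SVP in the gas phase and the energies are given in electronic energy, unless something else is named; a barrier is counted from the separated molecules. The blind forecast that the oxazol-2-yl member would have the lower barrier holds: the barrier in electronic energy above the separated molecules at ωB97M-V/def2-TZVP//B3LYP-D3(BJ)/def2-SVP in the gas phase for the oxazol-2-yl member, 8.6 kcal/mol, is lower than that for the cyanomethyl member, 11.4 kcal/mol. On the size of the gap, the blind forecast of 2.5 kcal/mol for the gap by which the oxazol-2-yl member would lie below the other, both barriers taken in electronic energy above the separated molecules at ωB97M-V/def2-TZVP//B3LYP-D3(BJ)/def2-SVP in the gas phase, came out 0.3 kcal/mol too small, which counts as a hit. In the calculation, the barrier in electronic energy above the separated molecules at ωB97M-V/def2-TZVP//B3LYP-D3(BJ)/def2-SVP in the gas phase of the cyanomethyl member lies 2.8 kcal/mol above that of the oxazol-2-yl member.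

The transition states of the two members come next. By bond order is meant the Wiberg bond order in the IAO basis, by charge the IAO charge, at B3LYP-D3(BJ)/def2-SVP. The group that was changed stands on N1. The bond to ask about next is H8-N1. H8-N1 at the transition state of the cyanomethyl member, 1.42 Å, is shorter than that bond at the transition state of the oxazol-2-yl member, 1.47 Å. Turning to the breaking partner of that bond, H8-N8 at the transition state of the oxazol-2-yl member, 1.15 Å, is shorter than that bond at the transition state of the cyanomethyl member, 1.19 Å. On N1 itself, the charge on N1 at the transition state of the cyanomethyl member, -0.42 e, is more negative than that at the transition state of the oxazol-2-yl member, -0.39 e. Across the remaining distances and charges, the two members are about the same in the H6-C5 distance, the B6-H6 distance, the charge on H8, the charge on N8, the charge on B6, the charge on H6 and the charge on C5, all at the transition state.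

Each member can now be taken on its own, one transferred hydrogen at a time. H8-N8 and H8-N1 are about equally far along at the transition state of the cyanomethyl member, and B6-H6 and H6-C5 are about equally far along at the transition state of the cyanomethyl member. H8-N8 and H8-N1 are about equally far along at the transition state of the oxazol-2-yl member, and at the transition state of the oxazol-2-yl member, B6-H6 and H6-C5 are about equally far along. Between the two hydrogens of the oxazol-2-yl member, at the transition state of the oxazol-2-yl member, B6-H6 is further along than H8-N1. Likewise, B6-H6 is further along than H8-N8 at the transition state of the oxazol-2-yl member. As to position along the path, the transition state of the cyanomethyl member is central, and the transition state of the oxazol-2-yl member is early.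

There remains the place where the step ends, and here the reaction energy in electronic energy between the separate, relaxed molecules of the two sides at ωB97M-V/def2-TZVP//B3LYP-D3(BJ)/def2-SVP in the gas phase for the oxazol-2-yl member, -29.8 kcal/mol, and that for the cyanomethyl member, -29.0 kcal/mol, are about the same. The pair can also be read at the level of the geometries, where the barrier in electronic energy above the separated molecules at B3LYP-D3(BJ)/def2-SVP in the gas phase for the oxazol-2-yl member, 3.3 kcal/mol, is lower than that for the cyanomethyl member, 4.4 kcal/mol.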